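What does this ester-bearing ring do with the boron-bearing alkyne, and how high is the barrier of that step?

Look first at what sits on the reacting atoms. The molecule `COC(=O)[c:7]1nc[cH:3][n:1][n:6]1` is a six-membered ring of three nitrogen and three carbon atoms. In it, C7 carries the methyl ester group and C3 carries a hydrogen, while N1 and N6 are bonded to each other and carry no group. The other molecule, `COB(OC)[C:4]#[CH:2]`, is a terminal alkyne: C4 carries a boron atom with two methoxy groups, and C2 carries a hydrogen.

The step as drawn is `COC(=O)[c:7]1nc[cH:3][n:1][n:6]1.COB(OC)[C:4]#[CH:2]>>COB(OC)[c:4]1[c:7](C(=O)OC)nc[cH:3][cH:2]1.[N:1]#[N:6]`.

The step drawn here, read from left to right, is a Diels-Alder reaction of a triazine or pyridazine with an alkyne in which dinitrogen leaves in the same kinetic step.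

From the saddle point the path followed at this level leads down to the aromatic ring and dinitrogen and passes the bicyclic adduct's geometry without stopping at a minimum.

Now follow the atoms. C7 and C3 are linked through N6 and N1 on one side of the ring, and through the remaining nitrogen and the remaining ring carbon on the other. The alkyne carbons bridge these two positions: C4 joins C7, and the C7-C4 bond forms; C2 joins C3, and the C3-C2 bond forms. On the nitrogen side, the C7-N6 bond breaks and the N1-C3 bond breaks. N6 and N1 leave as dinitrogen, held to each other by a triple bond. The C4-C2 triple bond of the alkyne ends as a bond of the new ring. What is new in the organic product is a pyridine ring, in which C7 bears the ester group, its neighbour C4 bears the boron atom with its methoxy groups, and C3 and C2 each bear a hydrogen.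

In this class two molecules meet at the saddle point; level, geometries and harmonic frequencies: B3LYP-D3(BJ)/def2-SVP, gas phase; both barriers count from the separated molecules. No vibration is ever at rest; what all of them keep at absolute zero is the zero-point energy, and its change enters the barrier. In electronic energy the barrier is 11.5 kcal/mol, with zero-point energy 12.7 kcal/mol: this step's correction comes to +1.2 kcal/mol. Among 40 steps of this class the correction runs from +0.4 kcal/mol to +1.1 kcal/mol in four cases of five, with +0.7 kcal/mol as its median; the step told here lies over that range. To estimate a further step of this class, add 0.7 kcal/mol to its electronic barrier and expect to be within 0.4 kcal/mol, as for at least four in five counted steps. On this step the rule predicts 12.2 kcal/mol, the calculation finds 12.7 kcal/mol, 0.5 kcal/mol away, outside the margin.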